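Let us put one member on the board and read it: `Cl[C:8]#[N+:2][O-:5].C[C:3](c1ncco1)=[S:7]>>C[C@:3]1(c2ncco2)[O:5][N:2]=[C:8](Cl)[S:7]1`. Two bonds have to be made, C8-S7 and O5-C3. C8-N2 drops to a double bond, S7-C3 drops to a single bond, and no bond breaks outright. C8, N2 and O5 come from one molecule, `[O-:5][N+:2]#[C:8]Cl`, where N2 carries a positive formal charge and O5 a negative one. C3 and S7 come from the other, `C[C:3](=[S:7])c1ncco1`, whose carbon-sulfur double bond is the one that opens. The two ends of the first molecule meet the two ends of that double bond, and at the transition state the reacting atoms form a ring of five atoms: C8, N2, O5, C3 and S7. In the product, `C[C@:3]1(c2ncco2)[O:5][N:2]=[C:8](Cl)[S:7]1`, we walk around that ring from C3 to O5, N2, C8, S7 and back to C3, and the formal charges are gone.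

All five members share the sulfur molecule and this ring. What varies is the group on C8, a reacting atom itself. The hydrogen member starts from `[CH:8]#[N+:2][O-:5]`, the methyl member from `C[C:8]#[N+:2][O-:5]`, the bromo member from `[O-:5][N+:2]#[C:8]Br` and the vinyl member from `C=C[C:8]#[N+:2][O-:5]`. As drawn, they fall into three groups: in the chloro and bromo members a halogen atom sits on C8, in the methyl and vinyl members a carbon atom, and in the hydrogen member a hydrogen atom.

How high is the barrier in each member, and what moves along with it? Before any energy goes on the board: barriers are counted from the separated molecules; unless something else is named they are given in electronic energy, in the gas phase, at ωB97M-V/def2-TZVP//B3LYP-D3(BJ)/def2-SVP. In the calculation, the lowest barrier in electronic energy above the separated molecules at ωB97M-V/def2-TZVP//B3LYP-D3(BJ)/def2-SVP in the gas phase in the series is 1.8 kcal/mol, for the chloro member. Alongside it, the highest barrier in electronic energy above the separated molecules at ωB97M-V/def2-TZVP//B3LYP-D3(BJ)/def2-SVP in the gas phase in the series is 5.9 kcal/mol, for the hydrogen member. For two further members, the barrier in electronic energy above the separated molecules at ωB97M-V/def2-TZVP//B3LYP-D3(BJ)/def2-SVP in the gas phase for the methyl member, 3.3 kcal/mol, and that for the bromo member, 4.2 kcal/mol, are about the same. The remaining member comes in with a 4.6 kcal/mol barrier in electronic energy above the separated molecules at ωB97M-V/def2-TZVP//B3LYP-D3(BJ)/def2-SVP in the gas phase for the vinyl member.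

We test other quantities one at a time. One convention comes first: bond orders are Wiberg bond orders in the IAO basis, at B3LYP-D3(BJ)/def2-SVP. How far have the new bonds come at the saddle point? The transition state is early in all five members. Side by side, on average the two forming bonds stand at 18% of their change in bond order at the transition state of the chloro member, and on average the two forming bonds stand at 23% of their change in bond order at the transition state of the hydrogen member. How evenly do the two new bonds grow? In rising order of the synchronicity at the transition state: the bromo member, 0.71, and the hydrogen member, 0.73, and the chloro member, 0.74, and the vinyl member, 0.75, about the same; the methyl member, 0.82.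

Now the reaction energies. We start with a reaction energy of -52.8 kcal/mol in electronic energy between the separate, relaxed molecules of the two sides at ωB97M-V/def2-TZVP//B3LYP-D3(BJ)/def2-SVP in the gas phase for the chloro member. Beside it goes a reaction energy of -43.5 kcal/mol in electronic energy between the separate, relaxed molecules of the two sides at ωB97M-V/def2-TZVP//B3LYP-D3(BJ)/def2-SVP in the gas phase for the hydrogen member. Then comes a reaction energy of -44.0 kcal/mol in electronic energy between the separate, relaxed molecules of the two sides at ωB97M-V/def2-TZVP//B3LYP-D3(BJ)/def2-SVP in the gas phase for the methyl member. The next line holds a reaction energy of -50.1 kcal/mol in electronic energy between the separate, relaxed molecules of the two sides at ωB97M-V/def2-TZVP//B3LYP-D3(BJ)/def2-SVP in the gas phase for the bromo member. The board then takes a reaction energy of -44.9 kcal/mol in electronic energy between the separate, relaxed molecules of the two sides at ωB97M-V/def2-TZVP//B3LYP-D3(BJ)/def2-SVP in the gas phase for the vinyl member. Does the reaction energy go along with the barrier here?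
Among the five members, in every pair that differs in both, the lower barrier in electronic energy above the separated molecules at ωB97M-V/def2-TZVP//B3LYP-D3(BJ)/def2-SVP in the gas phase goes with the lower reaction energy between the separate, relaxed molecules of the two sides; in two further pairs the barrier differs though the reaction energy does not.

Next comes the distance O5-C3 at the transition state. In rising order of the length of O5-C3 at the transition state: the methyl member, 2.38 Å; the vinyl member, 2.44 Å; the hydrogen member, 2.50 Å; the bromo member, 2.56 Å, and the chloro member, 2.57 Å, about the same. Does this distance go along with the barrier? Among the five members, in four of the seven pairs that differ in both, the lower barrier in electronic energy above the separated molecules at ωB97M-V/def2-TZVP//B3LYP-D3(BJ)/def2-SVP in the gas phase goes with the longer O5-C3 distance at the transition state, in the other three with the shorter: the two do not go one way together; in one further pair the barrier differs though that distance does not.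

The other new bond is C8-S7. In rising order of the length of C8-S7 at the transition state: the hydrogen member, 2.37 Å, and the methyl member, 2.39 Å, and the vinyl member, 2.39 Å, about the same; the bromo member, 2.43 Å; the chloro member, 2.47 Å. And does the C8-S7 distance go along with the barrier? Among the five members, in every pair that differs in both, the lower barrier in electronic energy above the separated molecules at ωB97M-V/def2-TZVP//B3LYP-D3(BJ)/def2-SVP in the gas phase goes with the longer C8-S7 distance at the transition state; in three further pairs the barrier differs though that distance does not.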